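Three groups sit around the reacting atoms in the drawn reaction `C[C:1]([C:2](=[O:9])[NH:6]N)=[CH2:8]>>C[C:1](=[C:2]=[O:9])[CH2:8][NH:6]N`: a methyl group on C1, the carbonyl oxygen O9 on C2, and an amino group on N6. Steps of two public data sets, computed anew, with the same pattern of forming, breaking and order-changing bonds between the same elements make up its class. The reactant `[CH2:8]=[C:1](C)[C:2](=[O:9])[NH:6]N` is the hydrazide of methacrylic acid, a building block any synthetic chemist can draw at once. C1 is an alkene carbon: it carries the methyl group, has a double bond to the methylene end C8, and has a single bond to the carbonyl carbon C2. C2 carries O9 and N6. N6 carries one hydrogen and the amino group. C8 carries two hydrogens and is bonded to C1 alone. Between N6 and C8 lie two atoms, C2 and C1, and these two ends have no bond to each other in the reactant. In this step the nitrogen changes carbons: C8-N6 forms and N6-C2 breaks. C8-C1 drops to a single bond, and C1-C2 rises to a double bond. C2-O9 is drawn as a double bond on both sides of the arrow. No hydrogen changes its atom, and the methyl and amino groups stay on C1 and N6. At the saddle point, C8, C1, C2 and N6 make up a ring of four atoms, and the bond C2-O9 lies outside that ring. The product `C[C:1](=[C:2]=[O:9])[CH2:8][NH:6]N` is a ketene: C2 now bears two double bonds, one to C1 and one to O9, and C1 bears the methyl group and C8, which holds the new bond to N6.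

Electronic energies in the gas phase, barriers from the minimum at the reactant end of the path; both levels on geometries from B3LYP-D3(BJ)/def2-SVP. 59.7 kcal/mol at B3LYP/def2-SVP, 59.6 kcal/mol at B3LYP-D3(BJ)/def2-SVP: this step's barrier moves by -0.1 kcal/mol between the two. Over 181 steps of the class, computed alike, that change has a median of -0.4 kcal/mol; its middle eight tenths run from -1.1 kcal/mol to +0.1 kcal/mol: this step lies inside that span. Between B3LYP/def2-SVP and B3LYP-D3(BJ)/def2-SVP the class's median move is small, -0.4 kcal/mol: on a next step of this class computed alike it is the allowance that counts: 0.7 kcal/mol around the barrier at B3LYP/def2-SVP with the median added, as in eight of ten or more of these steps. For this step the sum is 59.3 kcal/mol and the barrier at B3LYP-D3(BJ)/def2-SVP 59.6 kcal/mol: 0.3 kcal/mol apart, within the allowance; with nothing added the two barriers lie 0.1 kcal/mol apart; this step is one of the 181 steps counted.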